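`FC(c1cc(CNC([C@]2(C(C)C)C[C@H]([NH:3][C@H:9]3[CH2:8][CH2:2][O:7][CH2:6][C:4]3([CH3:5])[CH3:1])CC2)=O)cc(c1)C(F)(F)F)(F)F`

The ring C8-C2-O7-C6-C4-C9 is the part that moves in this molecule: `FC(c1cc(CNC([C@]2(C(C)C)C[C@H]([NH:3][C@H:9]3[CH2:8][CH2:2][O:7][CH2:6][C:4]3([CH3:5])[CH3:1])CC2)=O)cc(c1)C(F)(F)F)(F)F`. Within it, O7 carries no substituent, C2, C6 and C8 are methylene carbons, C4 holds the methyls C1 and C5, and the neighbouring C9 bears N3. Beyond N3 lies a cyclopentane that also carries an isopropyl group and an amide, whose nitrogen leads through a methylene to a phenyl ring with trifluoromethyl groups. No bond forms or breaks: this is a tetrahydropyran ring passing out of its chair. The chair is the one in which C5 on C4 is equatorial, C1 on C4 is axial and N3 on C9 is equatorial. OrbMol v2 (a neural network potential) gave the structures and energies. The path starts from this chair, which need not be the lower one.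

The forecaster began from the unsubstituted ether ring, taking its crest and its twist-boat as reference heights and then adjusting for the substituents. With no axial hydrogen on O7, the axial methyl C1 had a single real partner across the ring, the axial hydrogen on C8, and the forecaster therefore judged the starting chair mildly strained and the relief on leaving it limited. N3 on C9 lay gauche to both methyls on C4, and a twist opening that torsion looked likely to ease some crowding and let the amino hydrogen settle better, which placed the twist-boat a little below the parent's. The crest was treated differently: flattening at C4 and C9 would eclipse the methyls against the nitrogen, and the forecaster instead sent the path through the less hindered side at C2, C8 and O7, where short carbon-oxygen bonds and absent substituents made the distortion cheap. That kept the barrier near the parent's, perhaps slightly above it. The cyclopentane and the aryl amide were taken only to ride along, with small contact changes possible in the gas phase.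

The calculation then followed the ring along its path, and the forecast can be read against each stage in turn. The ring begins as a chair and ends as a boat-like form. In the chair the ring's puckering amplitude is 0.57 Å, at the transition state 0.58 Å, in the boat-like form 0.76 Å. Barriers count from the first minimum, as gas-phase electronic energy, except where stated. The path crosses a saddle point 10.0 kcal/mol above the start in electronic energy, and the thermal treatment gives 10.5 kcal/mol as the free energy of activation at 298 K (low modes treated after Grimme). The path was followed from one initial conformer. Taken first, the verdict on the crest is this: the forecast of 10.5 kcal/mol for the barrier in electronic energy turned out 0.5 kcal/mol too high. The potential was trained to match ωB97M-V/def2-TZVPD. Attention then turns to the end of the step. The second minimum sits 6.2 kcal/mol above the first in electronic energy. The boat-like form is held by a barrier of 3.8 kcal/mol in electronic energy for the way back. In free energy at 298 K, end minus start is 6.2 kcal/mol. The verdict on this end point completes the comparison: the forecast of 5.0 kcal/mol for end minus start in electronic energy lay 1.2 kcal/mol too low. The opposite chair lies beyond this step and was not calculated.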